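Notes to self on this one, drawing first: `C[C:6]([CH3:4])=[CH:5][N-:3][N+:8]#[C:2]c1cccc([N+](=O)[O-])c1>>C[C:6](=[CH2:4])/[CH:5]=[N:3]\[N:8]=[CH:2]\c1cccc([N+](=O)[O-])c1`. At the receiving end, C2 carries a phenyl ring with a nitro group meta to the point of attachment. At the giving end, C4 is a methyl carbon on C6, and C6 carries a second methyl group with no label. Between those ends stand the formal charges of the dipole, minus on N3 and plus on N8. The step drawn here, read from left to right, is a [1,6] shift of hydrogen from a methyl group, cis to the dipole on the far carbon of the vinyl group, to the nitrile carbon of an N-vinyl nitrile imine, giving an azine. This shift is one of two rival steps of this nitrile imine, and this calculation does not show it to beat the other, ring closure to a 4H-pyrazole. Both sides are single open-chain molecules: the left one is the nitrile imine, the right one the azine. The chain from C4 to C2 runs through C6, C5, N3 and N8, six atoms counted with both ends. The H4-C4 bond breaks and the H4-C2 bond forms. C4 has three hydrogens on the left and two on the right, a methylene end now, and C4-C6 rises to a double bond. C6-C5 drops to a single bond, and C5-N3 rises to a double bond. N8-C2 is drawn triple on the left and double on the right. C2 has no hydrogen on the left and carries the former H4 on the right. The minus on N3 and the plus on N8 are gone from the right-hand drawing. Throughout this class one molecule becomes another; energies, geometries and harmonic frequencies alike come from B3LYP-D3(BJ)/def2-SVP, gas phase; the two reaction energies told here are taken between the reactant and the product, each at its lowest located minimum, as the product side's energy less the reactant side's. The correction of this step is +1.0 kcal/mol: its reaction energy is -20.8 kcal/mol in electronic energy and -19.8 kcal/mol with zero-point energy. The correction is a change in zero-point energy, the energy that every vibration keeps even at absolute zero: as many molecules leave as entered, and what changes is how stiff the vibrations are. Class aside, over 17,607 computed steps in which one molecule becomes another, none larger than 26 non-hydrogen atoms, the corrections have 0.0 kcal/mol as their median, and four in five of them lie from -0.9 kcal/mol to +1.9 kcal/mol; where no class is known, the rule by the count of molecules adds nothing to the electronic reaction energy; keep a margin of 1.9 kcal/mol. +0.7 kcal/mol is the median correction of 99 counted steps of this one class; four in five of them lie from +0.3 kcal/mol to +1.0 kcal/mol; this step's own correction lies at the upper end of that range. With the class known, add 0.7 kcal/mol to a further step's electronic reaction energy to get the one with zero-point energy, with a margin of 0.4 kcal/mol, and at least four in five of the counted corrections lie that near the median; neither margin says how accurate a reaction energy is at this level: each measures the spread of the correction; a class whose margin is over half of its median (0.4 kcal/mol on 0.7 kcal/mol) settles the correction's sign in four cases of five and leaves its size between +0.3 kcal/mol and +1.0 kcal/mol: the sign carries over, the amount does not. This step by the count of molecules: -20.8 kcal/mol unchanged, against -19.8 kcal/mol from the calculation, a gap of 1.0 kcal/mol, inside the count's margin of 1.9 kcal/mol. Worked with the class's median, -20.8 kcal/mol plus 0.7 kcal/mol comes to -20.1 kcal/mol, which lies 0.3 kcal/mol from the computed -19.8 kcal/mol, inside the class's margin of 0.4 kcal/mol; of the two the class's rule lands nearer. On the same geometries the more reliable ωB97M-V/def2-TZVP gives this step an electronic reaction energy of -27.9 kcal/mol.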